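Which bonds have to be made and broken, named by their atom labels, in `C[CH:3]([CH3:5])[C:9](N)(O)[O:7]N>>C[CH:3]([O:7]N)[C:9](N)(O)[CH3:5]`?

The steps of one class all share one pattern of changing bonds between the same elements; in this step a carbon-carbon bond forms, a carbon-oxygen bond forms, a carbon-carbon bond breaks and a carbon-oxygen bond breaks; the members are steps that start from one molecule, taken from two public data sets and computed anew. In the steps of one class the same bonds change and the same ones share an atom; the members have at most 10 non-hydrogen atoms.

By label, C9-C5 forms and C3-O7 forms, while C3-C5 breaks and C9-O7 breaks. The methyl carbon C5 and the oxygen O7 trade places between C3 and C9.

What is the reactant? It is one neutral molecule without a ring, built on two bonded carbons, C3 and C9.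

What sits at C3? Besides C9, this carbon bears one hydrogen, an unlabelled methyl group and the methyl group whose carbon is C5.

What sits at C9? Besides C3, this carbon bears an amino group, a hydroxyl group and O7. The oxygen O7 carries an amino group of its own, so C9 holds two oxygens and one nitrogen.

What do the reacting atoms make at the saddle point? C3, C5, C9 and O7 form a ring of four atoms, and each side of that ring is one of the four changing bonds.

What is new in the product? C3 now bears the aminooxy group through O7, and C9 now bears the methyl group of C5.

In this class one molecule passes through the saddle point; level, geometries and harmonic frequencies: B3LYP-D3(BJ)/def2-SVP; an ideal gas, 298.15 K, 1 atm; barriers count from the minimum at the reactant end of the path. Three terms lead from the electronic barrier to the free energy of activation: zero-point energy, thermal enthalpy, and minus the temperature times the entropy, each as a change. This step has an electronic barrier of 84.8 kcal/mol; in free energy it stands at 81.4 kcal/mol: a correction of -3.4 kcal/mol. Among 92 steps of this class the correction runs from -6.5 kcal/mol to -2.4 kcal/mol in four cases of five, with -4.9 kcal/mol as its median; the step told here lies inside that range. An estimate for a further step of the class: its electronic barrier with 4.9 kcal/mol taken off, give or take 2.5 kcal/mol; at least four counted steps in five bear that out. On this step the rule predicts 79.9 kcal/mol, the calculation finds 81.4 kcal/mol, 1.5 kcal/mol away, inside the margin. On the same geometries the more reliable ωB97M-V/def2-TZVP gives this step an electronic barrier of 92.8 kcal/mol.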